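`[CH:9]#[N+:8][CH2-:2].COC(=O)CC[C:3]#[CH:4]>>COC(=O)CC[C:3]1=[CH:4][CH2:2][N:8]=[CH:9]1`

`[CH:9]#[N+:8][CH2-:2].FC(F)C[C:3]#[CH:4]>>FC(F)C[C:3]1=[CH:4][CH2:2][N:8]=[CH:9]1`

Read from left to right, both reactions drawn here are of one class: each is a 1,3-dipolar cycloaddition of a nitrile ylide to an alkyne.

Same in both the (methoxycarbonyl)methyl member and the difluoromethyl member: the dipole partner is the nitrile ylide, with a methylene end at C2 carrying the negative formal charge, N8 in the middle carrying the positive one, and C9 as the other end, bearing one hydrogen. Also the same: the alkyne is terminal, with a hydrogen on C4 and a carbon chain on C3, and that chain starts with a methylene on C3. Two bonds form, C9-C3 and C2-C4, and none breaks. C3-C4, triple in the alkyne, is a double bond in the product. The one change sits on the chain's methylene, so it is further off: not on C3, and not next to it. The (methoxycarbonyl)methyl member has a (methoxycarbonyl)methyl group there, a second methylene leading to a methyl ester. The difluoromethyl member has a difluoromethyl group there, one carbon with two fluorines and a hydrogen. Each product holds a neutral five-membered ring with one nitrogen. Its atoms run C3, C4, C2, N8, C9, with a double bond between N8 and C9, and the chain stays on C3.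

Gaps of 1.0 kcal/mol or less are left uncalled; both kinds of energy rest on the geometries computed at B3LYP-D3(BJ)/def2-SVP, and the harmonic frequencies are computed there too; the numbers compared are barriers at B3LYP-D3(BJ)/def2-SVP in the gas phase; either member's barrier starts from the separated molecules; for the free energies every molecule counts as an ideal gas at 1 atm and 298.15 K; two freely moving molecules have become one body at the saddle point, which trades translation and rotation for vibration, and the free energy counts this trade where the electronic energy does not.

The (methoxycarbonyl)methyl member's barrier stands at 6.3 kcal/mol and the difluoromethyl member's at 6.1 kcal/mol in electronic energy: 0.2 kcal/mol apart, and so too close to call.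

In free energy the calculation gives 19.9 kcal/mol for the (methoxycarbonyl)methyl member and 18.3 kcal/mol for the difluoromethyl member: the difluoromethyl member has the lower barrier, by 1.6 kcal/mol.

From electronic energy to free energy the (methoxycarbonyl)methyl member's barrier moves by +13.6 kcal/mol and the difluoromethyl member's by +12.2 kcal/mol; taken as the difluoromethyl member's barrier less the (methoxycarbonyl)methyl member's, the gap is -0.2 kcal/mol in electronic energy and -1.6 kcal/mol in free energy, a move of 1.4 kcal/mol.

Over 136 counted pairs, made of 153 reactions of this class, by size, the median move is 12.6 kcal/mol for a barrier and 0.5 kcal/mol for a gap, and eight gaps of ten move by 1.1 kcal/mol or less; of the 99 pairs whose gap is called in electronic energy, the order in free energy is the same in 86, the reverse in 1 and too close to call in 12; this pair is among those counted.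

Turning to a further pair of the class, the gap in free energy is estimated as the gap in electronic energy, plus or minus 1.1 kcal/mol in eight cases of ten; a barrier by itself moves by 12.6 kcal/mol in the median, at least twice as far as a gap (0.5 kcal/mol); these numbers leave aside how near the harmonic treatment comes to the truth.

This pair's gap moves by 1.4 kcal/mol, beyond the allowance of 1.1 kcal/mol; and an order that cannot be called in electronic energy is called in free energy: the lower barrier is the difluoromethyl member's.

How often such an estimate holds was counted on some computed cases of the class; for further cases it may hold less often.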